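`CC1(C)Oc2ncnc(N)c2N=C1c1cc[c:6]([C@@H:8]2[CH2:1][CH2:3][C@@H:5]([CH2:2]S(N)(=O)=O)[CH2:7][CH2:4]2)cc1`

The part that moves is the carbon ring: C8, C4, C7, C5, C3 and C1.

`CC1(C)Oc2ncnc(N)c2N=C1c1cc[c:6]([C@@H:8]2[CH2:1][CH2:3][C@@H:5]([CH2:2]S(N)(=O)=O)[CH2:7][CH2:4]2)cc1`

I walk it bond by bond: C8-C4, C4-C7, C7-C5, C5-C3, C3-C1, C1-C8. C8 and C5 face each other across the ring. C8 holds the aryl ring through C6. C5 holds the methylene C2, and C2 carries the sulfonamide. The far end of the aryl ring leads to a fused bicyclic part. That part lies outside the moving atoms. No bond forms or breaks here. Start and end are drawn alike, and I am left with ring shape alone. What happens here is a cyclohexane ring leaving its chair. The chair is the one in which C6 on C8 is equatorial and C2 on C5 is equatorial. A chair lies at the start and a twist-boat at the end. A neural network potential named OrbMol v2 gave both energies and geometries. I read the blind forecast first.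

The forecaster saw the two groups far apart across the ring, both equatorial, and judged that no axial crowding waited to be relieved on leaving the chair. It reasoned that the full cost of distortion had to be paid, and that this cost belonged mostly to the ring itself, as carbons were forced towards coplanarity, neighbouring bonds eclipsed and angles opened. In the twist-boat, it thought, both groups could take roughly pseudo-equatorial sites and avoid flagpole contacts, which put the end state only marginally above the parent ring. At the saddle point it pictured the flattening torsions near C8 or C5 squeezing the branched carbons a little, while the aryl ring adjusted its rotation against the hydrogens on C1 and C4. The sulfonamide arm lay too far from the aryl and fused bicyclic part to form an internal hydrogen bond that changed along the way, and the forecaster left it in its preferred rotamer. It settled on a barrier slightly above the parent ring's and a reaction energy near the parent value.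

Now I turn to the calculation. What does the ring pay to leave its chair? Counting starts at the starting form, in gas-phase electronic energy. The answer is a 10.9 kcal/mol barrier. The path was followed from one starting conformer. The guess for the barrier, 11.0 kcal/mol, came out 0.1 kcal/mol too high. The second minimum sits 6.6 kcal/mol above the first. The forecast of 6.2 kcal/mol for the end minus the start ended up 0.4 kcal/mol too low. I also note a return barrier of 4.3 kcal/mol. The total pucker of the ring moves from 0.58 Å through 0.58 Å at the top of the barrier to 0.77 Å. The potential was built to copy ωB97M-V/def2-TZVPD. I keep the labels in view: C8 still holds the aryl ring, and C5 still holds the arm. Other ways out of this chair, and the other chair, were not computed.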